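What the forecaster could see were the structures, the bonds that change, the level of theory, the medium and the question asked; what it could not see was any number of the calculation. The reaction as drawn is `CCOc1ccc[n:4]c1.CC(=O)[CH2:8][Br:6]>>CCOc1ccc[n+:4]([CH2:8]C(C)=O)c1.[Br-:6]`. The step drawn here, read from left to right, is a Menshutkin-type alkylation of an azine at nitrogen by an alkyl halide. Partner A is `CCOc1ccc[n:4]c1`, which bears N4, and partner B is `CC(=O)[CH2:8][Br:6]`, which bears Br6 and C8. Partner A carries a six-membered ring with one nitrogen atom. An ethoxy group stands on a ring carbon that is separated from N4 by a single ring carbon. In partner B, C8 bears Br6 and is joined to a ketone carbonyl, and that carbonyl carries a methyl group. N4-C8 forms and C8-Br6 breaks, and the drawn products are a cation with a formal positive charge on N4 and a bromide ion.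

The forecaster reasoned that N4 would attack C8 from the side opposite Br6. It expected charge to be created along the path. The medium should stabilise that separation and keep the barrier down. That stabilisation should also pull the saddle point toward a fairly symmetric geometry. The forecaster argued that the carbonyl next to C8 would activate the displacement because its pi system should overlap with the forming and breaking bonds. The methyl group on the carbonyl would add no burden at C8. The ethoxy group meta to N4 was thought to withdraw electrons mildly through the bonds. The forecaster assumed that this group could not donate into the lone pair of N4. The nucleophilicity of N4 should therefore stay close to that of the unsubstituted ring, perhaps slightly reduced. Bromide should be a good leaving group, and its departure should be well solvated. From all this the forecaster inferred a value for the barrier above the complex of the two partners. It reasoned that the carbon-bromine bond should be stretched at the saddle point and that the nitrogen-carbon bond should be partly formed there. The forecaster concluded that both bonds would be about equally advanced and that the transition state would be central.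

The computed saddle point has an N4-C8 distance of 2.15 Å at the transition state. The forecast of 2.15 Å for N4-C8 was exactly right, which counts as a hit. The product end of the path has an N4-C8 distance of 1.47 Å at the product end of the path. For the bond that breaks, the calculation starts from a C8-Br6 distance of 1.99 Å at the reactant end of the path and arrives at a C8-Br6 distance of 2.40 Å at the transition state. The forecast of 2.42 Å for C8-Br6 was 0.02 Å too long, which counts as a hit.

The frontier orbitals come next: partner A has the HOMO of partner A at -6.6 eV at B3LYP-D3(BJ)/ma-def2-SVP (with p functions on hydrogen), and partner B has the LUMO of partner B at -2.0 eV at B3LYP-D3(BJ)/ma-def2-SVP (with p functions on hydrogen). The gap from the HOMO of partner A to the LUMO of partner B at B3LYP-D3(BJ)/ma-def2-SVP (with p functions on hydrogen), 4.7 eV, is smaller than the gap from the HOMO of partner B to the LUMO of partner A at B3LYP-D3(BJ)/ma-def2-SVP (with p functions on hydrogen), 6.3 eV.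

What does it cost each partner to take up its shape at the saddle point? Energies are given in electronic energy at ωB97M-V/def2-TZVP//B3LYP-D3(BJ)/ma-def2-SVP (with p functions on hydrogen) in a conductor-like polarizable continuum model of acetonitrile, unless something else is named, and a barrier is counted from the complex of the two partners; the geometries were optimised in that medium too. On this question, the electronic distortion energy of partner A at B3LYP-D3(BJ)/ma-def2-SVP (with p functions on hydrogen) in a conductor-like polarizable continuum model of acetonitrile, 1.7 kcal/mol, is smaller than that of partner B, 18.0 kcal/mol. Against this distortion stands an electronic interaction energy of -13.6 kcal/mol between the two distorted partners at the transition state at B3LYP-D3(BJ)/ma-def2-SVP (with p functions on hydrogen) in a conductor-like polarizable continuum model of acetonitrile. Seen from the separated molecules, the step has a 6.0 kcal/mol barrier in electronic energy above the separated molecules at B3LYP-D3(BJ)/ma-def2-SVP (with p functions on hydrogen) in a conductor-like polarizable continuum model of acetonitrile. The calculation then gives a 15.3 kcal/mol barrier in electronic energy above the complex of the two partners at ωB97M-V/def2-TZVP//B3LYP-D3(BJ)/ma-def2-SVP (with p functions on hydrogen) in a conductor-like polarizable continuum model of acetonitrile. The blind forecast of 17.0 kcal/mol for the barrier in electronic energy above the complex of the two partners at ωB97M-V/def2-TZVP//B3LYP-D3(BJ)/ma-def2-SVP (with p functions on hydrogen) in a conductor-like polarizable continuum model of acetonitrile was 1.7 kcal/mol too high, which counts as a hit. For the step as a whole there is a reaction energy of -23.5 kcal/mol in electronic energy between the minima at the two ends of the path at ωB97M-V/def2-TZVP//B3LYP-D3(BJ)/ma-def2-SVP (with p functions on hydrogen) in a conductor-like polarizable continuum model of acetonitrile.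

How do the electrons move on the way to the saddle point? By bond order is meant the Wiberg bond order in the IAO basis, by charge the IAO charge, at B3LYP-D3(BJ)/ma-def2-SVP (with p functions on hydrogen). The reactant end of the path has N4 with a charge of -0.27 e at the reactant end of the path, C8 with a charge of -0.29 e and Br6 with a charge of -0.11 e. The computed saddle point has N4 with a charge of -0.16 e at the transition state, C8 with a charge of -0.16 e and Br6 with a charge of -0.52 e. Between the two molecules, partner A has given up 0.31 e of charge at the transition state, and partner B has taken up 0.31 e of charge at the transition state.

There remain the bonds themselves. Along the path the bonds change in one stage. The saddle point carries N4-C8 with a bond order of 0.31 at the transition state and C8-Br6 with a bond order of 0.51. N4-C8 has made 31% of its change in bond order, and C8-Br6 has made 46% of its change in bond order. The two forming and breaking bonds have made 39% of their change in bond order on average. As for the look of the saddle point, the blind forecast that the transition state would be central does not hold: this is an early transition state.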